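Azide plus alkene, two ways to pair the ends. Partners as drawn: `C[Si](C)(C)[N:9]=[N+:8]=[N-:4]` and `C=CC[CH:2]=[CH2:6]`. On the azide side, N9 carries the trimethylsilyl group, which puts silicon directly on a reacting atom. N8 is the central nitrogen with the formal plus charge. N4 is the bare terminal nitrogen with the formal minus charge. On the hydrocarbon side, the reacting double bond is C2-C6. C6 is a methylene end with no substituent, and C2 carries the allyl group, whose own double bond is drawn unchanged on the product side.

Each end of the azide has to find one end of the alkene, and that gives two pairings. The substituted carbon at substituted nitrogen path is `C[Si](C)(C)[N:9]=[N+:8]=[N-:4].C=CC[CH:2]=[CH2:6]>>C=CC[C@@H:2]1[N:9]([Si](C)(C)C)[N:8]=[N:4][CH2:6]1`: N9-C2 forms and N4-C6 forms. Its ring, as drawn, has five atoms, and the silylated N9 stands directly next to C2, the carbon with the allyl group. The substituted carbon at terminal nitrogen path is `C[Si](C)(C)[N:9]=[N+:8]=[N-:4].C=CC[CH:2]=[CH2:6]>>C=CC[C@@H:2]1[N:4]=[N:8][N:9]([Si](C)(C)C)[CH2:6]1`: N9-C6 forms and N4-C2 forms. This ring also has five atoms, but now the bare N4 stands on C2 and the silylated N9 stands on the methylene carbon C6. In each drawing two bonds form, C2-C6 drops to a single bond and N9-N8 drops to a single bond. The reacting atoms are the same in both, and the two products are isomers.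

The forecaster mistakenly reasoned that the filled orbital of the azide would be concentrated on N4, though in an azide that orbital is largest on the substituted nitrogen, here N9. It reasoned that the empty orbital of the alkene would be largest at C6. The forecaster expected that this pairing would decide the matter. The forecaster expected that N4 would begin bonding to C6 first and that N9 would close onto C2 late. The forecaster thought that the trimethylsilyl group would oppose this pairing from its place beside the allyl group. It judged that this penalty would be real but smaller than the electronic preference it had assumed. The forecaster expected that the substituted carbon at substituted nitrogen path would have the lower barrier.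

What follows is electronic energy at ωB97M-V/def2-TZVP on geometries from B3LYP-D3(BJ)/def2-SVP in the gas phase, with each barrier counted from the separated molecules, wherever nothing else is named. On the barriers, the blind forecast that the substituted carbon at substituted nitrogen path would have the lower barrier does not hold: the barrier in electronic energy above the separated molecules at ωB97M-V/def2-TZVP//B3LYP-D3(BJ)/def2-SVP in the gas phase on the substituted carbon at terminal nitrogen path, 21.4 kcal/mol, and that on the substituted carbon at substituted nitrogen path, 22.3 kcal/mol, are about the same.

Now inside the two saddle points. At each one the reacting atoms form a ring of five atoms: N9, N8, N4 and the two alkene carbons. The bond orders are of Wiberg's kind, in the IAO basis and the charges are IAO charges, at B3LYP-D3(BJ)/def2-SVP. What do the two new bonds measure at each saddle point? For the pairing of N9 with C2, N9-C2 at the transition state of the substituted carbon at substituted nitrogen path, 2.12 Å, and N4-C6, 2.10 Å, are about the same. With N9 on C6 in its place, N9-C6 at the transition state of the substituted carbon at terminal nitrogen path, 2.11 Å, and N4-C2, 2.13 Å, are about the same. As to the position along the path, the transition state is early in both paths.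

Charges next: the two paths are about the same in the charge on N9 and the charge on N4, all at the transition state. The alkene carbons deserve the space. With N9 on C2, the calculation has a charge of -0.08 e on C2 at the transition state of the substituted carbon at substituted nitrogen path and a charge of -0.30 e on C6. With N9 on C6, the optimised structure carries a charge of -0.13 e on C2 at the transition state of the substituted carbon at terminal nitrogen path and a charge of -0.25 e on C6.

Now the product side of each path. The reaction energy in electronic energy between the separate, relaxed molecules of the two sides at ωB97M-V/def2-TZVP//B3LYP-D3(BJ)/def2-SVP in the gas phase on the substituted carbon at terminal nitrogen path, -26.0 kcal/mol, and that on the substituted carbon at substituted nitrogen path, -25.7 kcal/mol, are about the same.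

Back to the barriers, the question the fork opened with. The barrier in electronic energy above the separated molecules at ωB97M-V/def2-TZVP//B3LYP-D3(BJ)/def2-SVP in the gas phase of the substituted carbon at substituted nitrogen path and that of the substituted carbon at terminal nitrogen path lie 0.9 kcal/mol apart, which counts as about the same. For these notes, the substituted carbon at terminal nitrogen path and the substituted carbon at substituted nitrogen path lie too close to name a winner. One more comparison of the two saddle points: the barrier in electronic energy above the separated molecules at B3LYP-D3(BJ)/def2-SVP in the gas phase on the substituted carbon at substituted nitrogen path, 16.3 kcal/mol, is higher than that on the substituted carbon at terminal nitrogen path, 15.1 kcal/mol.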